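In the reaction `Clc1cccc([CH2:8][C:3][Cl:6])c1>>Clc1cccc(/[CH:8]=[CH:3]\[Cl:6])c1`, a chlorine atom, Cl6, sits on the reacting carbon C3, and a meta-chlorophenyl group sits on the adjacent carbon C8. As drawn, from left to right, this step is a 1,2-shift of hydrogen in a singlet carbene.

The reactant holds eight carbon atoms, two chlorine atoms and six hydrogen atoms, and the product holds the same atoms: the two molecules are isomers. C3 is the carbene carbon. As drawn it has two neighbours, Cl6 and C8, and it carries no hydrogen. C8 is a methylene carbon: it bears two hydrogens, of which H8 is the one that moves, and it is joined to C3 and to one carbon of the benzene ring. That six-membered ring carries the second chlorine atom in the meta position relative to the side chain, and four hydrogens stand on its other ring carbons. None of the ring atoms has a label, and the ring is drawn alike on both sides of the arrow.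

The change is confined to the two-carbon side chain. One bond forms and one breaks, and both involve H8: the H8-C8 bond breaks, and the H8-C3 bond forms in the same step. The product is a chloroalkene, new in it being the H8-C3 bond and the double bond to which C8-C3 rises. C3 now bears Cl6 and the former H8, and C8 bears the ring and its remaining hydrogen, with Cl6 and the ring drawn on the same side of the double bond.

Counted from the reactant at its lowest located minimum; in this class one molecule passes through the saddle point; all at B3LYP-D3(BJ)/def2-SVP in the gas phase, the geometries and harmonic frequencies too. Vibrations keep half a quantum each even at absolute zero: the zero-point energy; its change on the way to the saddle point goes into the barrier. A correction of -1.6 kcal/mol leads from 9.9 kcal/mol in electronic energy to 8.3 kcal/mol with zero-point energy. Four in five of 117 counted reactions of the class show a correction from -2.6 kcal/mol to -1.6 kcal/mol, median -2.0 kcal/mol. What to try on a further reaction of the class: take off 2.0 kcal/mol, allow a margin of 0.6 kcal/mol; at least four cases in five stayed inside that. Here: 7.9 kcal/mol with the median correction, 8.3 kcal/mol by the calculation: 0.4 kcal/mol apart, inside the margin.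

How often such an estimate holds was counted on some computed cases of the class; for further cases it may hold less often.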